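On the alkene `C[C:6](C)=[CH:1]C(F)F`, C6 carries two methyl groups, and C1 carries one hydrogen and a difluoromethyl group. Its partner, the sulfine `[CH2:3]=[S+:9][O-:7]`, has a methylene carbon, C3, double-bonded to S9, which bears a formal positive charge; S9 also holds O7, which bears a formal negative charge. The product as drawn is `C[C:6]1(C)[O:7][S:9][CH2:3][C@H:1]1C(F)F`. The step drawn here, read from left to right, is a 1,3-dipolar cycloaddition of a sulfine (a thiocarbonyl oxide) to an alkene. Two bonds form. C3-C1 is a new bond that joins the methylene end of the sulfine to the alkene carbon bearing the difluoromethyl group. O7-C6 is a new bond that joins the sulfine oxygen to the alkene carbon bearing the two methyl groups. C3-S9 drops to a single bond, and C1-C6 drops to a single bond. No link between two atoms is gone in the drawing. The product has one ring of five atoms, running C6, O7, S9, C3, C1 and back to C6. S9 and O7 carry no formal charge in the product. C1 is drawn there with a defined configuration. All energies are electronic energies in the gas phase; both levels are run on one set of geometries, from B3LYP-D3(BJ)/def2-SVP; each reaction energy is taken between the separate, relaxed molecules of the two sides. At B3LYP-D3(BJ)/def2-SVP this step's reaction energy is -48.8 kcal/mol; at B3LYP-D3(BJ)/def2-TZVP it is -29.1 kcal/mol; the shift is +19.7 kcal/mol. Among the 512 steps counted for this class, shifts run from +17.3 kcal/mol to +19.8 kcal/mol in eight cases of ten, with a median of +18.3 kcal/mol; among those counted, this step lies inside that span. As to a further step of the class, the estimate of the reaction energy at B3LYP-D3(BJ)/def2-TZVP is the value at B3LYP-D3(BJ)/def2-SVP plus 18.3 kcal/mol, with a margin of 1.5 kcal/mol (how far that span reaches from its median); such a margin covers the move from one level to the other and says nothing of the error left at the second. Applied to this step, the rule turns -48.8 kcal/mol into -30.5 kcal/mol (plus 18.3 kcal/mol), against -29.1 kcal/mol at B3LYP-D3(BJ)/def2-TZVP; the two values lie 1.4 kcal/mol apart, inside the margin.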